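`C/N=[C:2](O)/[C:7](=[CH:1]/C)[NH2:6]`

Reading the groups off the drawing: C2 carries a hydroxyl group and an imine nitrogen with a methyl group on it, C7 carries the amino group N6, and C1 carries a methyl group and one hydrogen, in `C/N=[C:2](O)/[C:7](=[CH:1]/C)[NH2:6]>>C/N=[C:2](\O)[CH:1](C)[C-:7]=[NH2+:6]`. A class here gathers steps in which the same bonds change; in this step a carbon-carbon bond forms, a carbon-carbon bond breaks, a carbon-nitrogen single bond becomes a double bond and a carbon-carbon double bond becomes a single bond; its fellow members are steps that start from one molecule, from a public data set, recomputed here. For the class it counts which bonds change and which of them share an atom, nothing else in the molecule; no member has more than 10 non-hydrogen atoms.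

The reactant is an open chain with no ring and no formal charge on any atom. C2 and C7 are joined by a single bond, C7 and C1 by a double bond. C7 has three neighbours as drawn, C2, C1 and N6, and bears no hydrogen, which leaves the amino group on a doubly bonded carbon. In this step C2 changes its carbon partner, passing from C7 to the neighbouring C1: C2-C7 breaks and C2-C1 forms. C7-C1 drops to a single bond, and C7-N6 rises to a double bond. At the saddle point C1, C2 and C7 form a ring of three atoms, with N6 outside it. In the product, C1 bears C2, C7, its methyl group and its hydrogen. C7 has two neighbours, C1 and N6, and is drawn with a formal negative charge. N6, with its two hydrogens, is drawn with a formal positive charge.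

In this class one molecule passes through the saddle point; its barriers here are measured from the minimum at the reactant end of the path, at B3LYP-D3(BJ)/def2-SVP, on that level's own geometries and harmonic frequencies, the gas ideal at 1 atm, 298.15 K. To the electronic barrier are added the changes in zero-point energy and thermal enthalpy and the entropy term, which is minus the temperature times the change in entropy. In free energy the barrier of this step reads 65.3 kcal/mol, in electronic energy 66.3 kcal/mol: they differ by the correction, -1.0 kcal/mol. Among 110 steps of this class the correction runs from -2.5 kcal/mol to -0.8 kcal/mol in four cases of five, with -1.6 kcal/mol as its median; the step told here lies inside that range. Taking 1.6 kcal/mol off the electronic barrier of each of these steps gave the one in free energy to within 0.9 kcal/mol in at least four cases in five: the margin to keep. On this step the rule predicts 64.7 kcal/mol, the calculation finds 65.3 kcal/mol, 0.6 kcal/mol away, inside the margin.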